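`COC[C:8](COC)=[C:1]=O.C[C:6]#[CH:4]`

Which bonds have to be made here, and which have to give up bond order, among C8, C1, C4 and C6? You can read that off the reaction as drawn: `COC[C:8](COC)=[C:1]=O.C[C:6]#[CH:4]>>COC[C:8]1(COC)[C:1](=O)[CH:4]=[C:6]1C`. As drawn, from left to right, this step is a [2+2] cycloaddition of a ketene with an alkyne to a cyclobutenone.

C8-C6 and C1-C4 are the two bonds that form. Does anything come apart entirely? No, you will find no bond that breaks in this drawing. C8-C1 drops to a single bond, and C4-C6 drops to a double bond.

Now take the molecules one at a time. What is the left-hand partner? It is the ketene `COC[C:8](=[C:1]=O)COC`. Its central carbon, C1, is doubly bonded to oxygen on one side and to C8 on the other, and it carries nothing else. What sits on C8? You see two identical methoxymethyl groups and no hydrogen.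

And the other partner? It is propyne, `[CH:4]#[C:6]C`, a three-carbon alkyne with its triple bond between C4 and C6. C4 is the terminal carbon and bears a hydrogen, while C6 bears the methyl group. The two ends of the alkyne are different, so look carefully at where each one goes: C4 is joined to C1, and C6 is joined to C8.

What is new in the product, `COC[C:8]1(COC)[C:1](=O)[CH:4]=[C:6]1C`? You now have a four-membered carbon ring of C8, C1, C4 and C6. C8 is a ring carbon holding its two methoxymethyl groups, C1 is a ring ketone carbon, and the ring double bond joins C4, with its hydrogen, to C6, with its methyl group.

On geometries from B3LYP-D3(BJ)/def2-SVP throughout: electronic energies in the gas phase, with barriers from the separated molecules. 29.9 kcal/mol at M06-2X/def2-TZVP, 28.5 kcal/mol at ωB97M-V/def2-TZVP: this step's barrier moves by -1.4 kcal/mol between the two. Among the 33 steps of its class computed alike the median move is -0.8 kcal/mol; between -1.4 kcal/mol and +0.3 kcal/mol lie eight of ten: this step lies at the lower edge of that span. For a next step of this class computed alike: add the class's median to the barrier at M06-2X/def2-TZVP and allow for 1.1 kcal/mol: in eight of ten or more of these steps the sum lay that near the barrier at ωB97M-V/def2-TZVP. For this step too the sum came within the allowance: 29.1 kcal/mol, 0.6 kcal/mol from its barrier at ωB97M-V/def2-TZVP; taken as it is, the barrier at M06-2X/def2-TZVP misses that at ωB97M-V/def2-TZVP by 1.4 kcal/mol; this step is one of the 33 steps counted.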